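Bonds to make and break, read off `C[C:6]#[N+:4][N-:2][C:8](F)=[CH2:9]>>C[C:6]1=[N:4][N:2]=[C:8](F)[CH2:9]1`: C6-C9 is the one bond to make, and no bond has to be broken outright. As drawn, from left to right, this step is a 1,5-electrocyclisation of an N-vinyl nitrile imine. Now the reactant, atom by atom, for my own later use. It is `C[C:6]#[N+:4][N-:2][C:8](F)=[CH2:9]`, an open chain running C6, N4, N2, C8, C9, and the two carbons that have to meet are the two ends of that chain. C6 bears a methyl group and is drawn with a triple bond to N4. N4 carries the formal plus charge and has only C6 and N2 as neighbours. N2 carries the formal minus charge and has only N4 and C8 as neighbours. C8 bears the fluorine and is double-bonded to C9. C9 is a methylene end with its two hydrogens. The molecule is neutral overall, so the two formal charges cancel. Now the bookkeeping on the other bonds. C8-C9 drops to a single bond. N2-C8 rises to a double bond. C6-N4 goes from a triple bond to a double bond. N2-N4 is drawn single on both sides. No hydrogen changes its atom, and the methyl group and the fluorine stay where they are. What is new in the product, `C[C:6]1=[N:4][N:2]=[C:8](F)[CH2:9]1`, is a five-membered ring with no formal charges left on it, in which C9 is a methylene bridging C6 and C8.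

Both barriers are electronic energies in the gas phase, counted from the reactant at its lowest located minimum, on geometries from B3LYP-D3(BJ)/def2-SVP. At B3LYP-D3(BJ)/def2-SVP this step's barrier is 19.1 kcal/mol, at ωB97M-V/def2-TZVP 15.4 kcal/mol: a move by -3.7 kcal/mol. Of its class 52 steps are computed alike: for them that move has a median of -3.2 kcal/mol, and eight of ten lie between -4.3 kcal/mol and -2.9 kcal/mol: this step lies inside that span. What to allow for on a next step of this class computed alike: 1.1 kcal/mol around the barrier at B3LYP-D3(BJ)/def2-SVP with the class's median added, as in eight of ten or more of these steps. This step's own sum, 15.9 kcal/mol, misses its barrier at ωB97M-V/def2-TZVP by 0.5 kcal/mol: within the allowance; with nothing added the two barriers lie 3.7 kcal/mol apart; this step is one of the 52 steps counted.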